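`CC(C)(C)[CH:1]=[N+:6]=[N-:8].CS[CH:9]=[CH2:5]`

The bonds that change in this cycloaddition lie within a ring of five reacting atoms: C1, N6 and N8 of the diazo compound `CC(C)(C)[CH:1]=[N+:6]=[N-:8]`, and C5 and C9 of the vinyl sulfide `CS[CH:9]=[CH2:5]`. C1 carries the tert-butyl group and one hydrogen; N8 is the terminal nitrogen, drawn with the negative formal charge, and N6 the central one, drawn with the positive charge. In the alkene partner, C9 bears the methylthio group and C5 is the unsubstituted methylene end. The product `CS[C@H:9]1[C@H:1](C(C)(C)C)[N:6]=[N:8][CH2:5]1` is a five-membered heterocycle in which the two substituted carbons are neighbours.

Reading the drawn structures gives the list of events. C1-C9 forms, joining the two substituted carbons, and N8-C5 forms, joining the terminal nitrogen to the methylene end. C1-N6 drops to a single bond, and C9-C5 drops to a single bond. The two nitrogens remain doubly bonded as drawn, and both formal charges are gone in the product.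

The drawings leave several matters open. How high is the barrier? Where along the sequence of bond changes does the transition state lie? How far has each of the two new bonds come at a given point of the path? Does the path pass through one stage or through several?

Two conventions are needed for what follows. For the energies, barriers are counted from the complex of the two partners; unless something else is named they are given in electronic energy, in the gas phase, at B3LYP-D3(BJ)/def2-SVP. For the bonding, the bond orders are of Wiberg's kind, in the IAO basis.

The path is followed here from the reactant end, and what there is to look at near its start is the pair of distances across which the two new bonds are to be made. In the calculation, at 4% of the stretch of the path in which the bonds change the electronic energy at B3LYP-D3(BJ)/def2-SVP in the gas phase is 10.0 kcal/mol above the complex of the two partners, with C1-C9 at 2.65 Å (bond order 0.06), N8-C5 at 2.62 Å (0.06).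

The next matter is the location of the saddle point. On the computed path, the transition state lies at 41% of the stretch of the path in which the bonds change; judged by how far the bond changes have come, the transition state is early. The climb comes out as a 19.5 kcal/mol barrier in electronic energy above the complex of the two partners at B3LYP-D3(BJ)/def2-SVP in the gas phase. A single-point evaluation on the same geometries gives a 21.1 kcal/mol barrier in electronic energy above the complex of the two partners at ωB97M-V/def2-TZVP//B3LYP-D3(BJ)/def2-SVP in the gas phase.

How do the two new bonds stand relative to one another in their progress? For the carbon-carbon contact, C1-C9 reaches half of its change at 50% of the stretch of the path in which the bonds change. For the nitrogen-carbon contact, N8-C5 reaches half of its change at 54% of that stretch. As to the overall form of the profile, the path has a single stage.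

Beyond the saddle point the same two contacts remain the quantities to watch, now on the product side, alongside the energy relative to the starting complex. There, at 74% of the stretch of the path in which the bonds change the electronic energy at B3LYP-D3(BJ)/def2-SVP in the gas phase is 3.9 kcal/mol above the complex of the two partners, with C1-C9 at 1.86 Å (bond order 0.80), N8-C5 at 1.92 Å (0.73).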